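`CC(C)/[CH:7]=[S+:9]/[O-:2].C/[CH:3]=[CH:8]\CC#N`

Two bonds have to be made, C7-C8 and O2-C3, and the drawing to read is `CC(C)/[CH:7]=[S+:9]/[O-:2].C/[CH:3]=[CH:8]\CC#N>>CC(C)[C@@H:7]1[S:9][O:2][C@H:3](C)[C@@H:8]1CC#N`. Nothing is cut outright as drawn: C7-S9 drops to a single bond and C8-C3 drops to a single bond. As drawn, from left to right, this step is a 1,3-dipolar cycloaddition of a sulfine (a thiocarbonyl oxide) to an alkene. This sulfine has two forms, and this step starts from the one with the larger group on carbon across from the oxygen; its barrier and reaction energy count from that form alone. Partner A is `CC(C)/[CH:7]=[S+:9]/[O-:2]`, which bears O2, C7 and S9, and partner B is `C/[CH:3]=[CH:8]\CC#N`, which bears C3 and C8.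

Before any numbers, I look at what is hanging on each atom. C7 carries an isopropyl group and one hydrogen. S9 stands between C7 and O2 and carries no group of its own. On the alkene, C3 carries a methyl group and C8 a cyanomethyl group, and each of these two carbons also keeps one hydrogen. The new ring in the product has five atoms: C7, S9, O2, C3 and C8.

Now to the saddle point. The transition state here is the endo one, with the methyl group as the reference, and its reacting atoms form a ring of five. How close have the partners come at that moment? The optimised structure has C7-C8 at 2.24 Å and O2-C3 at 2.17 Å at the transition state, against C7-C8 measuring 1.56 Å at the product end of the path and O2-C3 measuring 1.43 Å. It is a genuine saddle point, with a single imaginary frequency of 413i cm-1.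

Distances alone leave me wanting bond orders. By bond order is meant the Wiberg bond order in the IAO basis, by charge the IAO charge, at B3LYP-D3(BJ)/def2-SVP. How far has each new bond come at this point? In the calculation, C7-C8 has made 39% of its change in bond order at the transition state, and O2-C3 has made 32% of its change in bond order. Among the bonds already present in the partners, the structure shows C7-S9 with a bond order of 1.31, C8-C3 with a bond order of 1.49 and S9-O2 with a bond order of 1.13. Where does that place it on the road from the partners to the ring? The transition state is early, and along the path the bonds change in one stage.

Which partner gives electrons on the way up? Here partner B has given up 0.08 e of charge at the transition state, and partner A has taken up 0.08 e of charge at the transition state.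

The rest is a matter of energy. Energies are given in electronic energy at ωB97M-V/def2-TZVP//B3LYP-D3(BJ)/def2-SVP in the gas phase and a barrier is counted from the complex of the two partners, unless something else is named. What does it take to bend each partner into shape? The electronic distortion energy of partner A at B3LYP-D3(BJ)/def2-SVP in the gas phase, 13.6 kcal/mol, is larger than that of partner B, 8.3 kcal/mol. Between the two bent partners the calculation finds an electronic interaction energy of -14.3 kcal/mol between the two distorted partners at the transition state at B3LYP-D3(BJ)/def2-SVP in the gas phase. How high is the barrier, then? The climb comes out as a 25.3 kcal/mol barrier at ωB97M-V/def2-TZVP//B3LYP-D3(BJ)/def2-SVP in the gas phase, in electronic energy, above the complex of the two partners. And where does the step end? The path finishes with a -26.5 kcal/mol reaction energy at ωB97M-V/def2-TZVP//B3LYP-D3(BJ)/def2-SVP in the gas phase, in electronic energy, between the minima at the two ends of the path.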